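`FC(F)(F)[C:2]1=[C:9](C(F)(F)F)[C@@:1]2(C3CC3)O[C@@H:8]1[CH:5]=[CH:6]2>>FC(F)(F)[C:2]#[C:9]C(F)(F)F.C1CC1[c:1]1o[cH:8][cH:5][cH:6]1`

`Fc1cccc([C@:1]23O[C@H:8]([CH:5]=[CH:6]2)[C:2](C(F)(F)F)=[C:9]3C(F)(F)F)c1>>Fc1cccc(-[c:1]2o[cH:8][cH:5][cH:6]2)c1.FC(F)(F)[C:2]#[C:9]C(F)(F)F`

Read from left to right, both reactions drawn here are of one class: each is a retro-Diels-Alder loss of an alkyne from a 7-oxanorbornadiene to a furan.

The single change between the two structures is the group on C1: the cyclopropyl member has a cyclopropyl ring there, the 3-fluorophenyl member a phenyl ring with fluorine meta to the point of attachment. Each reactant is a bicycle in which an oxygen bridge spans a six-membered carbocycle. C1 and C8 are the bridgeheads, the oxygen is bonded to both of them, and C8 carries a hydrogen. C2 and C9 are joined by a double bond, and each bears a trifluoromethyl group; C5 and C6, each with a hydrogen, are joined by the other double bond. In both reactions two bonds break, C1-C9 and C8-C2, and the bridging oxygen keeps its bonds to C1 and C8. No new bond joins atoms that were unlinked. C2-C9 becomes a triple bond. C1-C6 rises to a double bond, C5-C8 rises to a double bond, and C6-C5 drops to a single bond. The changed group sits directly on C1, an atom that loses a bond, and in the 3-fluorophenyl member the fluorine stands on the phenyl ring, apart from the reacting atoms. The products are an alkyne, identical in both reactions, with its trifluoromethyl groups on C2 and C9, and a furan whose ring holds C1, C6, C5, C8 and the oxygen, with the member's group still on C1.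

All barriers here are electronic energies in the gas phase; either member's barrier starts from the reactant at its lowest located minimum; no lower barrier is named where the two lie within 1.0 kcal/mol; one set of geometries, from B3LYP-D3(BJ)/def2-SVP, serves both levels.

For the cyclopropyl member the barrier at B3LYP-D3(BJ)/def2-SVP is 31.1 kcal/mol, for the 3-fluorophenyl member it is 28.6 kcal/mol; the gap is 2.5 kcal/mol, and the lower barrier is the 3-fluorophenyl member's.

At ωB97M-V/def2-TZVP, the cyclopropyl member has a barrier of 37.3 kcal/mol and the 3-fluorophenyl member one of 35.7 kcal/mol; between the two lies a gap of 1.6 kcal/mol, the 3-fluorophenyl member being the lower.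

The barriers move by +6.2 kcal/mol for the cyclopropyl member and by +7.1 kcal/mol for the 3-fluorophenyl member between B3LYP-D3(BJ)/def2-SVP and ωB97M-V/def2-TZVP; the 3-fluorophenyl member's barrier less the cyclopropyl member's makes a gap of -2.5 kcal/mol before the change and of -1.6 kcal/mol after, a move of 0.9 kcal/mol.

Among 202 counted pairs that 157 reactions of the class form, the same change of level moves a barrier by 5.6 kcal/mol in the median and a pair's gap by 0.4 kcal/mol, sizes without sign; eight of ten gaps move by 0.9 kcal/mol or less; of the 95 pairs whose gap is called at B3LYP-D3(BJ)/def2-SVP, the order at ωB97M-V/def2-TZVP is the same in 73, the reverse in none and too close to call in 22; the class's count takes in this pair too.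

Where a further pair of the class comes in, the gap at ωB97M-V/def2-TZVP is estimated as the gap at B3LYP-D3(BJ)/def2-SVP, plus or minus 0.9 kcal/mol in eight cases of ten; the barriers themselves move at least twice as far: 5.6 kcal/mol in the median against 0.4 kcal/mol; the 0.9 kcal/mol comes from the spread of the gaps' moves and says nothing of the error of either level.

With 0.9 kcal/mol, the move of this pair's gap lies within the allowance of 0.9 kcal/mol; the 3-fluorophenyl member has the lower barrier at B3LYP-D3(BJ)/def2-SVP and at ωB97M-V/def2-TZVP alike: the order holds.

How often such an estimate holds was counted on some computed cases of the class; for further cases it may hold less often.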